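`N#C[C:7]1=[CH:1]C[CH:2]=[CH:3]1.C[C:5]#[C:6]C#N`

C1-C6 and C2-C5 are the two bonds to make in `N#C[C:7]1=[CH:1]C[CH:2]=[CH:3]1.C[C:5]#[C:6]C#N>>C[C:5]1=[C:6](C#N)[C@H:1]2C[C@@H:2]1[CH:3]=[C:7]2C#N`. As drawn, from left to right, this step is a Diels-Alder reaction with an alkyne as the dienophile. The diene is a five-membered carbon ring, a cyclopentadiene, whose double bonds are C1-C7 and C3-C2, with the single bond C7-C3 between them. A methylene carbon links C1 and C2, a cyano group sits on C7, and C1, C2 and C3 each carry one hydrogen. The alkyne is a short chain with its triple bond between C5 and C6; C5 bears a methyl group and C6 a cyano group. C6 is the alkyne carbon that bonds to C1, the neighbour of C7. Nothing has to be broken outright: C1-C7 drops to a single bond, C3-C2 drops to a single bond, C7-C3 rises to a double bond and C6-C5 drops to a double bond. The product is bridged: a new six-membered ring runs through C1, C6, C5, C2, C3 and C7, and the methylene carbon spans C1 and C2. One level throughout, B3LYP-D3(BJ)/def2-SVP, gas phase, geometries and harmonic frequencies included; in this class two molecules meet at the saddle point; each barrier is taken from the separated molecules. A barrier with zero-point energy is the electronic barrier plus the change in the energy that vibrations retain at absolute zero. This step's correction, +1.5 kcal/mol, is the barrier with zero-point energy, 16.9 kcal/mol, less the electronic barrier, 15.4 kcal/mol. In the 377 steps counted for this class the median correction is +1.1 kcal/mol, four in five from +0.8 kcal/mol to +1.5 kcal/mol; this step's correction lies at the upper end of that range. Add 1.1 kcal/mol to a further step's electronic barrier to estimate its barrier with zero-point energy; of the class's counted steps at least four in five lay within the margin, 0.4 kcal/mol. Here: 16.5 kcal/mol by the sum, 16.9 kcal/mol by the calculation: 0.4 kcal/mol apart, inside the margin.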